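Read from the drawing, `CN(C)C(=O)c1cc[n:8]cc1.CO[CH2:4][Br:9]>>CO[CH2:4][n+:8]1ccc(C(=O)N(C)C)cc1.[Br-:9]` puts two groups close to the reacting atoms. N8 is the ring nitrogen of `CN(C)C(=O)c1cc[n:8]cc1`, and the dimethylamide group stands on the ring carbon para to it. C4 is the methylene carbon of `CO[CH2:4][Br:9]`, and it bears both Br9 and the methoxy oxygen. The left side holds two neutral molecules, while the right side holds a cation with a formal positive charge on N8 and a bromide anion. The N8-C4 bond forms and the C4-Br9 bond breaks in the same step. As drawn, from left to right, this step is a Menshutkin-type alkylation of an azine at nitrogen by an alkyl halide.

From these structures alone, the methoxy group would be the first thing to weigh. The forecaster reasoned that the oxygen on C4 would let Br9 depart more readily than from a simple primary alkyl bromide. It thought that the carbon-bromine bond here would be intrinsically weak and long. The amide should pull the other way. The forecaster reasoned that its carbonyl would drain electron density from N8 and make that nitrogen a weaker nucleophile. The forecaster judged that the two groups would partly offset each other at the barrier. For the overall energy, the forecaster reasoned that the oxygen would help and that the amide would make the product cation less favoured. It expected solvation of the two ions to drive the reaction downhill.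

How high is the saddle point between the two sides? Turning to that question, barriers are counted from the separated molecules; unless something else is named they are given in electronic energy, in a conductor-like polarizable continuum model of acetonitrile, at ωB97M-V/def2-TZVP//B3LYP-D3(BJ)/ma-def2-SVP (with p functions on hydrogen); the geometries were optimised in that medium too. The step faces a barrier in electronic energy above the separated molecules at ωB97M-V/def2-TZVP//B3LYP-D3(BJ)/ma-def2-SVP (with p functions on hydrogen) in a conductor-like polarizable continuum model of acetonitrile that comes to 5.3 kcal/mol. As to the height of the climb, the blind forecast of 13.0 kcal/mol for the barrier in electronic energy above the separated molecules at ωB97M-V/def2-TZVP//B3LYP-D3(BJ)/ma-def2-SVP (with p functions on hydrogen) in a conductor-like polarizable continuum model of acetonitrile was 7.7 kcal/mol too high.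

That figure is one of several for the same saddle point, and each kind of energy has its own. Zero-point energy is the vibrational energy that a molecule keeps even in its lowest state. The first correction brings a barrier in electronic energy with zero-point energy above the separated molecules at ωB97M-V/def2-TZVP//B3LYP-D3(BJ)/ma-def2-SVP (with p functions on hydrogen) in a conductor-like polarizable continuum model of acetonitrile that comes to 5.5 kcal/mol. Next on the ladder stands a barrier in enthalpy above the separated molecules at ωB97M-V/def2-TZVP//B3LYP-D3(BJ)/ma-def2-SVP (with p functions on hydrogen) in a conductor-like polarizable continuum model of acetonitrile that comes to 6.0 kcal/mol. Then comes a barrier in free energy (harmonic, 1 atm) above the separated molecules at ωB97M-V/def2-TZVP//B3LYP-D3(BJ)/ma-def2-SVP (with p functions on hydrogen) in a conductor-like polarizable continuum model of acetonitrile that comes to 15.2 kcal/mol. The handling of the low modes is a further choice, and it yields a barrier in free energy (low modes after Grimme, 1 atm) above the separated molecules at ωB97M-V/def2-TZVP//B3LYP-D3(BJ)/ma-def2-SVP (with p functions on hydrogen) in a conductor-like polarizable continuum model of acetonitrile that comes to 17.6 kcal/mol. The standard state is the final choice on the ladder. Taken with the harmonic modes, it leaves a barrier in free energy (harmonic, 1 M) above the separated molecules at ωB97M-V/def2-TZVP//B3LYP-D3(BJ)/ma-def2-SVP (with p functions on hydrogen) in a conductor-like polarizable continuum model of acetonitrile that comes to 13.3 kcal/mol. Taken with the Grimme treatment, it leaves a barrier in free energy (low modes after Grimme, 1 M) above the separated molecules at ωB97M-V/def2-TZVP//B3LYP-D3(BJ)/ma-def2-SVP (with p functions on hydrogen) in a conductor-like polarizable continuum model of acetonitrile that comes to 15.7 kcal/mol.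

So far every count has begun at the separated molecules. From where else can the climb be counted? The other starting point is the complex that the two partners form. From there the calculation has a barrier in electronic energy above the complex of the two partners at ωB97M-V/def2-TZVP//B3LYP-D3(BJ)/ma-def2-SVP (with p functions on hydrogen) in a conductor-like polarizable continuum model of acetonitrile that comes to 7.5 kcal/mol. The harmonic treatment at the same standard state gives a barrier in free energy (harmonic, 1 M) above the complex of the two partners at ωB97M-V/def2-TZVP//B3LYP-D3(BJ)/ma-def2-SVP (with p functions on hydrogen) in a conductor-like polarizable continuum model of acetonitrile that comes to 8.7 kcal/mol.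

What remains is where the step leads. The path closes with a -19.0 kcal/mol reaction energy in electronic energy between the minima at the two ends of the path at ωB97M-V/def2-TZVP//B3LYP-D3(BJ)/ma-def2-SVP (with p functions on hydrogen) in a conductor-like polarizable continuum model of acetonitrile. The method of the geometries returns a -22.1 kcal/mol reaction energy in electronic energy between the minima at the two ends of the path at B3LYP-D3(BJ)/ma-def2-SVP (with p functions on hydrogen) in a conductor-like polarizable continuum model of acetonitrile. The separate products show a -15.2 kcal/mol reaction energy in electronic energy between the separate, relaxed molecules of the two sides at ωB97M-V/def2-TZVP//B3LYP-D3(BJ)/ma-def2-SVP (with p functions on hydrogen) in a conductor-like polarizable continuum model of acetonitrile. On the energy of the whole step, the blind forecast of -14.0 kcal/mol for the reaction energy in electronic energy between the separate, relaxed molecules of the two sides at ωB97M-V/def2-TZVP//B3LYP-D3(BJ)/ma-def2-SVP (with p functions on hydrogen) in a conductor-like polarizable continuum model of acetonitrile was 1.2 kcal/mol too high, which counts as a hit.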